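`C1C[C:3](=[O+:1][O-:6])C1.CCCC[OH:8]>>CCCC[O:8][C:3]1([O:1][OH:6])CCC1`

`C1C[C:3](=[O+:1][O-:6])C1.COCC[OH:8]>>COCC[O:8][C:3]1([O:1][OH:6])CCC1`

Taken from left to right as drawn, each of the two reactions is an addition of the O-H bond of a single water or alcohol molecule across a carbonyl oxide, computed in the gas phase.

Both reactions start from one and the same carbonyl oxide, built on a four-membered carbon ring. Its ring carbon C3 is double-bonded to O1, which carries the positive formal charge, and O1 is bonded to O6, which carries the negative one. The second molecule on the left-hand side is an alcohol, with H8 bonded to O8. The right-hand side of each reaction is a single uncharged molecule, in which C3 carries both O1 and O8 and the former H8 is bonded to O6. Two bonds form, C3-O8 and O6-H8; the O8-H8 bond breaks, and C3-O1 drops to a single bond. These changes are the same in the propyl member and the methoxymethyl member. The one changed group belongs to the alcohol: propyl in the propyl member, methoxymethyl in the methoxymethyl member. The second atom of that group is a carbon in propyl and an oxygen in methoxymethyl. On the left-hand side, one methylene carbon stands between the group and O8. On the right-hand side, that methylene and O8 stand between the group and C3.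

Lower means further towards the negative; at 1.0 kcal/mol or less apart, two reaction energies are too close to call; reactants and products keep the structures optimised at B3LYP-D3(BJ)/def2-SVP, at whichever level their energy is computed; neither the kind of energy nor the medium changes: each number is an electronic reaction energy in the gas phase; a reaction energy is, for both members, the difference between the separate, relaxed molecules of the two sides, left-hand side subtracted from right-hand side.

For the reaction energy at B3LYP-D3(BJ)/def2-SVP the calculation returns -51.5 kcal/mol for the propyl member and -55.4 kcal/mol for the methoxymethyl member; the difference comes to 3.9 kcal/mol, and the lower value belongs to the methoxymethyl member.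

At B3LYP-D3(BJ)/def2-TZVP the propyl member shows a reaction energy of -42.1 kcal/mol, the methoxymethyl member one of -45.1 kcal/mol; the methoxymethyl member's reaction energy is the lower of the two, by 3.0 kcal/mol.

Run the methoxymethyl member's reaction forwards and the propyl member's backwards, on paper: the energy of that exchange is the methoxymethyl member's reaction energy less the propyl member's.

The shifts from B3LYP-D3(BJ)/def2-SVP to B3LYP-D3(BJ)/def2-TZVP are +9.4 kcal/mol (the propyl member) and +10.3 kcal/mol (the methoxymethyl member): the difference goes from -3.9 kcal/mol to -3.0 kcal/mol, a change of 0.9 kcal/mol.

For this class the count runs over 156 pairs, which draw on 119 reactions: signs aside, the median is 8.8 kcal/mol for a reaction energy's shift and 0.9 kcal/mol for a difference's change, and 1.6 kcal/mol bounds the change in eight pairs out of ten; a lower member can be named at B3LYP-D3(BJ)/def2-SVP in 99 pairs: at B3LYP-D3(BJ)/def2-TZVP the same member is lower in 88, the other in none, and the call is too close in 11; this pair is one of the pairs counted for the class.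

Looking ahead to the next pair of this class, no correction is applied: the difference at B3LYP-D3(BJ)/def2-SVP is taken over at B3LYP-D3(BJ)/def2-TZVP, and eight times out of ten that misses by 1.6 kcal/mol or less; the ranking is kept in 88 of 99 ranked pairs; a difference changes by 0.9 kcal/mol in the median, a reaction energy on its own shifts by 8.8 kcal/mol: at least twice as much; whether either level is right in itself, these counts do not say.

In this pair the difference changes by 0.9 kcal/mol, within the rule's 1.6 kcal/mol; and the methoxymethyl member keeps the lower reaction energy from B3LYP-D3(BJ)/def2-SVP to B3LYP-D3(BJ)/def2-TZVP.

How often such an estimate holds was counted on some computed cases of the class; for further cases it may hold less often.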